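`CO[C:7]1=[C:5](OC)[C@@H:8](OC(C)(C)C)[C:1]1=O`

I start with the ring and what hangs on it. C1 carries the carbonyl oxygen. C7 and C5 each carry a methoxy group, and the drawn double bond of the ring joins these two atoms. C8 carries a hydrogen and a tert-butoxy group, and it is bonded to both C1 and C5. The reactant is a four-membered ring.

Now the step as drawn: `CO[C:7]1=[C:5](OC)[C@@H:8](OC(C)(C)C)[C:1]1=O>>CO[C:7](/[C:5](OC)=[CH:8]\OC(C)(C)C)=[C:1]=O`. The product has no ring. I go through the bonds one by one. C1-C8 breaks. C5-C8 rises to a double bond. C7-C5 drops to a single bond. C1-C7 rises to a double bond. C8 keeps its hydrogen and its tert-butoxy group, and C7 and C5 keep their methoxy groups.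

As drawn, from left to right, this step is an electrocyclic ring opening of a cyclobutenone to a vinylketene.

Next, the structures behind the numbers. The saddle point and the minima on both sides were optimised at B3LYP-D3(BJ)/def2-SVP. Every other level is a single point on those structures. What I want to know is plain. How high is the saddle point above the reactant at each level? Where does the product side lie at each level? How far does each level stand from the level of the structures, and in which direction?

The level is B3LYP-D3(BJ)/def2-SVP in the gas phase and the energies are given in electronic energy, unless something else is named; a barrier is counted from the reactant at its lowest located minimum.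

I begin with the level of the structures, where the calculation finds a 33.8 kcal/mol barrier in electronic energy above the reactant at its lowest located minimum at B3LYP-D3(BJ)/def2-SVP in the gas phase. Next on my list, the single points carry a 35.2 kcal/mol barrier in electronic energy above the reactant at its lowest located minimum at B3LYP/6-31G(d)//B3LYP-D3(BJ)/def2-SVP in the gas phase. I write down a 37.6 kcal/mol barrier in electronic energy above the reactant at its lowest located minimum at PBE0-D3(BJ)/def2-SVP//B3LYP-D3(BJ)/def2-SVP in the gas phase beside it. The remaining level brings a 37.9 kcal/mol barrier in electronic energy above the reactant at its lowest located minimum at M06-2X/def2-TZVP//B3LYP-D3(BJ)/def2-SVP in the gas phase.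

Now the product side, taken level by level in that order. The open molecule comes out with a 12.4 kcal/mol reaction energy in electronic energy between the separate, relaxed molecules of the two sides at B3LYP-D3(BJ)/def2-SVP in the gas phase. I note a 15.6 kcal/mol reaction energy in electronic energy between the separate, relaxed molecules of the two sides at B3LYP/6-31G(d)//B3LYP-D3(BJ)/def2-SVP in the gas phase under it. Then comes a 17.9 kcal/mol reaction energy in electronic energy between the separate, relaxed molecules of the two sides at PBE0-D3(BJ)/def2-SVP//B3LYP-D3(BJ)/def2-SVP in the gas phase. The list closes with a 14.0 kcal/mol reaction energy in electronic energy between the separate, relaxed molecules of the two sides at M06-2X/def2-TZVP//B3LYP-D3(BJ)/def2-SVP in the gas phase.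

Back to the saddle point, for the differences in the barrier. I keep the same order of levels and take them one at a time.

Set against B3LYP-D3(BJ)/def2-SVP, B3LYP/6-31G(d)//B3LYP-D3(BJ)/def2-SVP raises the barrier, counted from the reactant at its lowest located minimum, by 1.4 kcal/mol, both in electronic energy in the gas phase.

On to the second single point. Set against B3LYP-D3(BJ)/def2-SVP, PBE0-D3(BJ)/def2-SVP//B3LYP-D3(BJ)/def2-SVP raises the barrier, counted from the reactant at its lowest located minimum, by 3.8 kcal/mol, both in electronic energy in the gas phase.

One level remains. Set against B3LYP-D3(BJ)/def2-SVP, M06-2X/def2-TZVP//B3LYP-D3(BJ)/def2-SVP raises the barrier, counted from the reactant at its lowest located minimum, by 4.1 kcal/mol, both in electronic energy in the gas phase.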